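`C[Si:6](C)(C)[CH2:4][C:3](c1ccccc1F)=[O:8]`

Two bonds carry this step: Si6-O8 has to form and Si6-C4 has to break. The reaction as drawn is `C[Si:6](C)(C)[CH2:4][C:3](c1ccccc1F)=[O:8]>>C[Si:6](C)(C)[O:8][C:3](c1ccccc1F)=[CH2:4]`. As drawn, from left to right, this step is a 1,3-shift of a silyl group from carbon to oxygen.

Trust none of that until the atoms are checked. On the left, Si6 carries three methyl groups and is bonded to C4, a methylene carbon. C4 is bonded to C3, and C3 carries O8 as a carbonyl oxygen along with a phenyl ring that has a fluorine beside the point of attachment. On the right, Si6 carries the same three methyl groups but is bonded to O8, and C4 is a methylene end. C3 keeps its three neighbours on both sides: C4, O8 and the ring. O8 has C3 alone as a neighbour on the left, and C3 and Si6 on the right. C3-O8 drops to a single bond, and C4-C3 rises to a double bond. Along the chain, C4 and C3 stand between Si6 and O8.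

A drawing carries neither heights nor distances, and a sceptic takes neither from it. Those have to come from the calculation. What follows is electronic energy at B3LYP-D3(BJ)/def2-SVP in the gas phase wherever nothing else is named, with each barrier counted from the minimum at the reactant end of the path. By bond order is meant the Wiberg bond order in the IAO basis.

Look at Si6, the atom that has to travel. How far is it from O8 and from C4 in the middle of the stretch? 50% into the stretch of the path in which the bonds change, the electronic energy at B3LYP-D3(BJ)/def2-SVP in the gas phase stands at 34.8 kcal/mol above the minimum at the reactant end of the path; Si6-O8 is 2.00 Å long (bond order 0.37), Si6-C4 is 2.25 Å long (0.41).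

Where, then, does the transition state lie? The transition state lies at 53% of the stretch of the path in which the bonds change.

And how high does that summit stand? The calculation gives a barrier of 34.9 kcal/mol in electronic energy above the minimum at the reactant end of the path at B3LYP-D3(BJ)/def2-SVP in the gas phase. Beside it stands a barrier of 30.6 kcal/mol in electronic energy above the minimum at the reactant end of the path at ωB97M-V/def2-TZVP//B3LYP-D3(BJ)/def2-SVP in the gas phase.

How far have the bond changes come at that saddle point? Judged by how far the bond changes have come at the transition state, 54% on average (under 40% early, over 60% late), the transition state is central; the per cent of the stretch says where it lies on the way, which is another measure. The path runs in one stage.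

Now back to C4, the atom Si6 has to leave. How much remains of Si6-C4 at the close of the stretch, and how long is Si6-O8 there? 99% into the stretch of the path in which the bonds change, the electronic energy at B3LYP-D3(BJ)/def2-SVP in the gas phase stands at 16.5 kcal/mol above the minimum at the reactant end of the path; Si6-O8 is 1.76 Å long (bond order 0.68), Si6-C4 is 2.77 Å long (0.03).

The point at 99% of that stretch is not the path's end: its energy stands 22.3 kcal/mol above the minimum at the product end of the path. The step comes out with a -5.8 kcal/mol reaction energy in electronic energy between the minima at the two ends of the path at B3LYP-D3(BJ)/def2-SVP in the gas phase.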